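How high is the barrier of `C/[N+:7]([CH2-:5])=[CH:4]\C.c1ccc(C[C:6]#[CH:8])nc1>>C[N:7]1[CH2:5][CH:8]=[C:6](Cc2ccccn2)[C@@H:4]1C`, and what does its transition state look like?

On seeing these structures the forecaster thought of the alkyne as an essentially unactivated partner. It reasoned that the pyridylmethyl group would neither withdraw strongly nor conjugate with the triple bond. The forecaster argued that the electron-rich ylide would do the donating into the alkyne. It thought that such a ylide would add readily even to a plain alkyne. It expected a cost as well, from bending the alkyne out of its linear shape and from disturbing the delocalisation within the ylide. Those two costs should make up the barrier.

The forecaster then turned to the two new bonds. It reasoned that C5, the bare methylene end of the ylide, would carry the larger share of the negative charge. C8, the unsubstituted end of the alkyne, should be the natural match for it. The forecaster expected C5-C8 to run well ahead of C4-C6 at the transition state. It argued that the methyl group on C4 and the pyridylmethyl group on C6 would hold the C4-C6 contact back. The forecaster judged that a strongly exothermic ring closure would make the transition state early, with both new bonds still long.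

Now let us leave the forecast and go through the step itself, slowly and from the drawing.

As drawn, from left to right, this step is a 1,3-dipolar cycloaddition of an azomethine ylide to an alkyne.

Partner A is `[CH2-:5]/[N+:7](C)=[CH:4]/C`, which bears C4, C5 and N7, and partner B is `[CH:8]#[C:6]Cc1ccccn1`, which bears C6 and C8.

Look at partner A to begin with. N7 carries the positive formal charge and a methyl group, C5 carries the negative formal charge, and N7 is double-bonded to C4, which bears a methyl group of its own. In partner B, C6 bears the pyridylmethyl group and C8 bears a hydrogen. Two bonds form in this step, C4-C6 and C5-C8, and they close a five-membered ring that contains N7. In that ring C4-N7 drops to a single bond and C6-C8 drops to a double bond.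

Let us take the height of the barrier, your first question. Unless something else is named, an energy here is an electronic energy at ωB97M-V/def2-TZVP on geometries from B3LYP-D3(BJ)/def2-SVP in the gas phase and a barrier is counted from the separated molecules. Two figures answer it, and each has its own starting point. The calculation gives a barrier of 4.7 kcal/mol in electronic energy above the complex of the two partners at ωB97M-V/def2-TZVP//B3LYP-D3(BJ)/def2-SVP in the gas phase. The second figure is a barrier of -2.8 kcal/mol in electronic energy above the separated molecules at ωB97M-V/def2-TZVP//B3LYP-D3(BJ)/def2-SVP in the gas phase. The blind forecast of 14.0 kcal/mol for the barrier in electronic energy above the separated molecules at ωB97M-V/def2-TZVP//B3LYP-D3(BJ)/def2-SVP in the gas phase was 16.8 kcal/mol too high. Counted from the separated molecules this barrier is negative: the two first bind to a complex 7.5 kcal/mol below them, and the saddle point still lies below where they started.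

What does the saddle point ask of each partner? The electronic distortion energy of partner B at B3LYP-D3(BJ)/def2-SVP in the gas phase, 5.5 kcal/mol, is larger than that of partner A, 3.5 kcal/mol. Against that cost stands an electronic interaction energy of -14.3 kcal/mol between the two distorted partners at the transition state at B3LYP-D3(BJ)/def2-SVP in the gas phase. The step as a whole comes out with a reaction energy that comes to -92.4 kcal/mol in electronic energy between the separate, relaxed molecules of the two sides at ωB97M-V/def2-TZVP//B3LYP-D3(BJ)/def2-SVP in the gas phase.

Your second question was the look of the transition state. At that point the reacting atoms form a ring of five atoms, so begin with the two new bonds. In the optimised structure we find C4-C6 measuring 2.59 Å at the transition state. The forecast of 2.45 Å for C4-C6 was 0.14 Å too short, which counts as a hit. For the other new bond the structure has C5-C8 measuring 2.53 Å. The forecast of 2.25 Å for C5-C8 was 0.28 Å too short. Set side by side, C5-C8 at the transition state, 2.53 Å, is shorter than C4-C6, 2.59 Å. At the other end of the path stand C4-C6 measuring 1.53 Å at the product end of the path and C5-C8 measuring 1.51 Å.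

Now a second measure of the same structure. By bond order is meant the Wiberg bond order in the IAO basis, by charge the IAO charge, at B3LYP-D3(BJ)/def2-SVP. The two new bonds show a bond order of 0.16 for C4-C6 at the transition state and a bond order of 0.20 for C5-C8. The bonds that the partners bring with them show a bond order of 1.35 for C4-N7, a bond order of 1.33 for C5-N7 and a bond order of 2.67 for C6-C8. Next the charge: partner A has given up 0.13 e of charge at the transition state, and partner B has taken up 0.13 e of charge at the transition state. One figure remains, on how far the new bonds have come: on average the two forming bonds stand at 18% of their change in bond order at the transition state. The blind forecast that the transition state would be early holds: this is an early transition state.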